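`C/[N:1]=[C:3](c1ccoc1)/[CH:6]=[CH:4]\[O:5][SiH:2](C)C`

N1-Si2 has to be made and O5-Si2 has to be broken in `C/[N:1]=[C:3](c1ccoc1)/[CH:6]=[CH:4]\[O:5][SiH:2](C)C>>C[N:1](/[C:3](c1ccoc1)=[CH:6]\[CH:4]=[O:5])[SiH:2](C)C`. The step drawn here, read from left to right, is a 1,5-shift of a silyl group from oxygen to nitrogen. The reactant is an open chain running N1, C3, C6, C4, O5, with Si2 on O5. N1 is an imine nitrogen: it carries a methyl group and a double bond to C3. C3 carries a furan ring, bound through a beta carbon of that ring, and a single bond to C6. C6 and C4 each bear one hydrogen and share a double bond. C4 holds O5 by a single bond, and this end of the chain is a silyl enol ether. Si2 bears one hydrogen and two methyl groups, and O5 is its fourth neighbour. In the product, N1-Si2 is the new bond, and N1 bears the methyl group, Si2 and C3. N1-C3 drops to a single bond, C3-C6 rises to a double bond, C6-C4 drops to a single bond and C4-O5 rises to a double bond, leaving an aldehyde group at C4 and an enamine carbon at C3. Electronic energies in the gas phase, barriers from the reactant at its lowest located minimum; both levels on geometries from B3LYP-D3(BJ)/def2-SVP. This step's barrier is 4.2 kcal/mol at M06-2X/def2-TZVP and 3.6 kcal/mol at ωB97M-V/def2-TZVP: it moves by -0.6 kcal/mol. The median move among 38 steps of its class computed alike is -1.3 kcal/mol; the middle eight tenths reach from -1.9 kcal/mol to -0.9 kcal/mol: this step lies over the upper end of that span. For a next step of this class computed alike, add the class's median to its barrier at M06-2X/def2-TZVP and allow 0.6 kcal/mol either way for the barrier at ωB97M-V/def2-TZVP: it held in eight of ten or more of these steps. Left as they are, this step's two barriers are 0.6 kcal/mol apart; counting the median in, the sum is 2.9 kcal/mol, the distance 0.7 kcal/mol: outside the allowance; on this step the median added makes the miss larger, not smaller. This step is one of the 38 steps counted.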